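The bonds to be made and changed can be read, by atom label, from this drawing: `Br/[CH:2]=[CH:3]/[CH:9]=[CH2:8].N#CCOC(=O)[CH:6]=[CH2:7]>>N#CCOC(=O)[C@@H:6]1[CH2:8][CH:9]=[CH:3][C@H:2](Br)[CH2:7]1`. The four-carbon chain C2, C3, C9, C8 is a diene: C8 is a bare methylene end, and C2 at the other end carries a bromine and one hydrogen. The other partner is the cyanomethyl ester of acrylic acid. Its double bond runs between C6 and C7; C7 is a bare methylene end, and C6 carries the ester group, which ends in a cyano group on a methylene. Two bonds form and none breaks: C2-C7 closes between the bromine-bearing end of the diene and the methylene end of the acrylate, and C8-C6 closes between the methylene end of the diene and the carbon that holds the ester group. C3-C2 drops to a single bond, C8-C9 drops to a single bond, C6-C7 drops to a single bond, and C9-C3 rises to a double bond. The product has a new six-membered carbon ring, in which C7 is a methylene between C2, with its bromine, and C6, with its ester group. The transition state of this path is endo.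

Of this reaction's class 31 reactions are computed by us and summarised on a card (the numbers of one class's reactions, counted together); each is, as drawn, a Diels-Alder reaction; these reactions all pair a 1-substituted open-chain diene with a monosubstituted alkene; the card takes, of each reaction, the path that puts the dienophile's carbonyl, cyano or nitro group on its double bond endo (under the diene, towards its two inner carbons) and places the carbon that bears it 1,3 to the diene's substituted carbon on the new ring. Energies are electronic energies at ωB97M-V/def2-TZVP//B3LYP-D3(BJ)/def2-SVP in the gas phase; a barrier counts from the separated molecules. With 18.5 kcal/mol as their median, eight of ten of the card's barriers fall between 14.6 kcal/mol and 22.4 kcal/mol. Estimating each member by the median of all the others gives a mean absolute error of 3.6 kcal/mol, and 10% of the members come out within two kcal/mol. Left out in its turn, this reaction is given 18.6 kcal/mol. Computed, this reaction's barrier comes to 14.8 kcal/mol. The range of eight in ten of the card's barriers has this one inside it. The estimate missed by 3.8 kcal/mol, too high; that is about as large as the card's mean error of 3.6 kcal/mol. The card tells the two forming bonds by their length: in each of its reactions the shorter one and the longer one; at the saddle point, eight of ten of the card's reactions show the shorter forming bond (C2-C7 here) at 2.06 Å to 2.15 Å; estimate 2.11 Å, calculation 2.11 Å; eight of ten of the card's reactions show the longer forming bond (C8-C6 here) at 2.33 Å to 2.52 Å; estimate 2.42 Å, calculation 2.40 Å.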